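`C[C:2]([CH:3]=[CH2:8])=[CH2:5].O=[N+]([O-])[CH:7]=[CH2:4]`

Let us start with the bonds. C8-C4 forms and C5-C7 forms, and these two new links join the diene ends C8 and C5 to the two alkene carbons of `[CH2:4]=[CH:7][N+](=O)[O-]`. Within the diene, C8-C3 drops to a single bond, C2-C5 drops to a single bond, and C3-C2 rises to a double bond. In the nitroalkene, C4-C7 drops to a single bond. The whole labelled reaction for the methyl member is `C[C:2]([CH:3]=[CH2:8])=[CH2:5].O=[N+]([O-])[CH:7]=[CH2:4]>>C[C:2]1=[CH:3][CH2:8][CH2:4][C@@H:7]([N+](=O)[O-])[CH2:5]1`. At the saddle point the reacting atoms make a ring of six atoms, and the approach is endo in both members.

Now we make one change. In the methyl member the diene is `C[C:2]([CH:3]=[CH2:8])=[CH2:5]`, with a methyl group on C2. In the chloro member the diene is `Cl[C:2]([CH:3]=[CH2:8])=[CH2:5]`, with chlorine on that same carbon. The nitroalkene stays as it is. C2 makes no new bond itself. It sits next to C5, the atom that bonds to the nitro-bearing carbon C7, and next to C3 on the other side. C8 is two atoms away from C2.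

What do we want to know? How high is the barrier in each member? Which new bond responds to the swap, the one at C5 beside the group or the one at C8 further off? Where does the step end?

We need an energy convention now: the level is ωB97M-V/def2-TZVP//B3LYP-D3(BJ)/def2-SVP in the gas phase and the energies are given in electronic energy, unless something else is named; a barrier is counted from the separated molecules. For the barrier, the calculation finds that from the methyl member to the chloro member the barrier in electronic energy above the separated molecules at ωB97M-V/def2-TZVP//B3LYP-D3(BJ)/def2-SVP in the gas phase goes up by 1.5 kcal/mol, from 15.1 kcal/mol to 16.6 kcal/mol.

Then we go to the two transition states, bond by bond. The group stands on C2, beside C5. The next bond to ask about is C5-C7. In the optimised structures, C5-C7 at the transition state of the methyl member, 2.44 Å, is longer than that bond at the transition state of the chloro member, 2.39 Å. Next we walk to the remote end of the diene, where C8-C4 at the transition state of the methyl member, 2.12 Å, is shorter than that bond at the transition state of the chloro member, 2.16 Å.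

How do the two new bonds stand within each member? For methyl, C5-C7 at the transition state of the methyl member, 2.44 Å, is longer than C8-C4, 2.12 Å. For chloro, C8-C4 at the transition state of the chloro member, 2.16 Å, is shorter than C5-C7, 2.39 Å.

Lengths are one measure, and bond orders are another; by bond order is meant the Wiberg bond order in the IAO basis, at B3LYP-D3(BJ)/def2-SVP. By that measure, at the transition state of the methyl member, C8-C4 is further along than C5-C7. Setting the members side by side, the two members are about the same in the share of its change in bond order that C8-C4 has made and the share of its change in bond order that C5-C7 has made, all at the transition state. As for the place of the saddle point along the path, the transition state is early in both members.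

Where does the step end? Computed for both products, the reaction energy in electronic energy between the separate, relaxed molecules of the two sides at ωB97M-V/def2-TZVP//B3LYP-D3(BJ)/def2-SVP in the gas phase for the methyl member, -51.3 kcal/mol, and that for the chloro member, -51.3 kcal/mol, are about the same.

One more look at the barrier, now with the method that produced the geometries: the barrier in electronic energy above the separated molecules at B3LYP-D3(BJ)/def2-SVP in the gas phase for the methyl member, 7.2 kcal/mol, is lower than that for the chloro member, 9.7 kcal/mol.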